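Look at what is drawn on the board: `Nc1ncnc2c1c([C:1]#[CH:3])cn2[C@@H]1C=C(CO)[C@@H](O)[C@H]1O.Fc1ccc(C[N:8]=[N+:7]=[N-:6])cc1>>Nc1ncnc2c1c(-[c:1]1[cH:3][n:6][n:7][n:8]1Cc1ccc(F)cc1)cn2[C@@H]1C=C(CO)[C@@H](O)[C@H]1O`. On the left you have a terminal alkyne, with C1 triple-bonded to C3. C3 bears the terminal hydrogen, and C1 is attached to a fused ring system that also carries an amino group. Beside it stands the azide, a chain of N8, N7 and N6, with the fluorobenzyl group on N8. Now read the right-hand side. What is new there? C3 is bonded to N6, C1 is bonded to N8, and the atoms C1, C3, N6, N7 and N8 make up a new ring.

In kind, the step is a cycloaddition of an azide to a terminal alkyne that gives the 1,5-triazole.

What can you say from the drawings? The forecaster was given the drawings, the changing bonds, the method and what was asked, but no number. How high should the barrier be? The forecaster reasoned that the azide must bend and the alkyne must distort before much bonding is gained. It thought that conjugation of the alkyne with the ring system should have a small effect. It expected some penalty from the benzyl group next to that ring system. It judged that the hydroxyl and amino groups and a ring able to stack should bind the partners fairly well, and that part of this binding would be lost at the transition state.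

And how long should the new bonds be? The forecaster reasoned that C1 and N8 both carry substituents, so C1-N8 should be the longer new bond. It reasoned that bonding at the open terminal carbon C3 could run further. It thought that the aryl group on C1 could stabilise charge building at that carbon.

Now you can open the calculation. The source of both geometries and energies is OrbMol v2 (a neural network potential). The potential aims to copy ωB97M-V with def2-TZVPD. Geometries and energies both carry a correction from a small network trained on like steps at the potential's target DFT level. The scale is gas-phase electronic energy, from the complex of both partners.

How high is the climb? For this step you get a 25.4 kcal/mol barrier. The blind forecast of 23.0 kcal/mol for the barrier lies 2.4 kcal/mol under the calculated value. Set the two sides against each other and you have a -66.0 kcal/mol reaction energy from one end of the path to the other. The start is one located arrangement of the partners, in one conformer, which need not be the lowest.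

What does the saddle point look like? GFN2-xTB gave the Wiberg bond orders and the charges. Take the alkyne: you find a C3-C1 bond order of 2.51 in the transition structure. The azide chain shows an N8-N7 bond order of 1.45 and an N7-N6 bond order of 2.07. And the new bonds? They carry a C3-N6 bond order of 0.31 and a C1-N8 bond order of 0.22.

What about distances? For scale, take the product, with a C3-N6 separation of 1.36 Å in the path's last minimum and a C1-N8 distance of 1.36 Å at the path's end. Now return to the saddle point. The calculation finds C3-N6 measuring 2.11 Å at the saddle. The guess of 2.05 Å for C3-N6 is 0.06 Å shorter than the calculated value. For the other new bond, the optimised structure has a C1-N8 separation of 2.19 Å at the transition state, and the guess of 2.20 Å for C1-N8 is 0.01 Å longer than the calculated value.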